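`C[C:6](C#N)([CH3:9])[CH2:2][OH:4]`

Read the drawing from C6, the fully substituted carbon of the reactant `C[C:6]([CH3:9])(C#N)[CH2:2][OH:4]`: it bears a cyano group, a methyl group, the methyl carbon C9 and the methylene carbon C2, and C2 bears the hydroxyl oxygen O4. The step as drawn is `C[C:6](C#N)([CH3:9])[CH2:2][OH:4]>>C[C:6](C#N)=[CH2:9].[O:4]=[CH2:2].[H][H]`. A hydrogen-hydrogen bond forms, a carbon-carbon bond breaks, a carbon-hydrogen bond breaks, a hydrogen-oxygen bond breaks, a carbon-carbon single bond becomes a double bond and a carbon-oxygen single bond becomes a double bond: this pattern the step shares with the other members of its class, steps that start from one molecule, all from two public data sets, all recomputed alike. The class takes in which changing bonds share an atom and leaves out all else in a structure; in size the members go up to 8 non-hydrogen atoms. The reactant is one open-chain, uncharged molecule, an alcohol and a nitrile in one. H4 is the hydroxyl hydrogen on O4, and H9 is one of the three hydrogens on C9. Three single bonds break: C9-H9, O4-H4 and C6-C2. The last of these splits the carbon skeleton into two fragments. At the saddle point the reacting atoms form a ring of six atoms. C6-C9 rises to a double bond in `[CH2:9]=[C:6](C)C#N`, where C6 now bears the cyano group, the methyl group and the methylene end C9. C2-O4 rises to a double bond in `[CH2:2]=[O:4]`, where C2 keeps its two hydrogens and O4 bears none. The new H9-H4 bond forms in `[H][H]`, the third product. Geometries from B3LYP-D3(BJ)/def2-SVP; on them electronic energies in the gas phase, barriers from the minimum at the reactant end of the path. At M06-2X/def2-TZVP this step's barrier is 91.6 kcal/mol, at ωB97M-V/def2-TZVP 92.0 kcal/mol: a move by +0.4 kcal/mol. Of its class 42 steps are computed alike: for them that move has a median of +0.2 kcal/mol, and eight of ten lie between -1.0 kcal/mol and +0.6 kcal/mol: this step lies inside that span. The class's median move is small, +0.2 kcal/mol, so it is the allowance that counts; for a next step of this class computed alike, add the class's median to its barrier at M06-2X/def2-TZVP and allow 1.2 kcal/mol either way for the barrier at ωB97M-V/def2-TZVP: it held in eight of ten or more of these steps. Taken as it is, this step's barrier at M06-2X/def2-TZVP misses the one at ωB97M-V/def2-TZVP by 0.4 kcal/mol; the class's median added gives a sum of 91.8 kcal/mol, 0.2 kcal/mol away: within the allowance. This step is one of the 42 steps counted.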